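`COC(=O)C[C:1]1=[C:8](C)[N:9](C)[C:3](=[O:4])[C:5]1=O`

N9-C3 and C3-C5 are the bonds at issue in `COC(=O)C[C:1]1=[C:8](C)[N:9](C)[C:3](=[O:4])[C:5]1=O>>COC(=O)C[C:1](/[C:8](C)=[N:9]/C)=[C:5]=O.[C-:3]#[O+:4]`. The step drawn here, read from left to right, is a loss of carbon monoxide from a pyrrole-2,3-dione to an imidoylketene. The reactant is a five-membered ring with two neighbouring carbonyl groups. Read round from C1, its other members are C8, N9, C3 and C5, and a carbon-carbon double bond joins C1 and C8. C3 is the carbonyl carbon bonded to N9 and carries O4, while C5 is the ketone carbon bonded to C1. N9 and C8 each bear a methyl group, and C1 bears a methylene group attached to a methyl ester. N9-C3 breaks and C3-C5 breaks, which takes C3 and O4 out of the ring as one molecule; no new bond joins atoms that were apart in the reactant. That molecule is carbon monoxide, drawn with a triple bond between C3 and O4, a formal negative charge on C3 and a formal positive charge on O4. The other product is an open chain. In it, N9-C8 rises to a double bond and C1-C8 drops to a single bond. C5-C1 rises to a double bond, and C5, bonded only to C1 and its oxygen, is the central carbon of the ketene unit. The geometries come from B3LYP-D3(BJ)/def2-SVP and stay the same at both levels; by reaction energy is meant the difference between the separate, relaxed molecules of the two sides; electronic energies in the gas phase are used throughout. This step's reaction energy is 44.3 kcal/mol at B3LYP-D3(BJ)/def2-SVP and 33.2 kcal/mol at ωB97M-V/def2-TZVP; the shift is -11.1 kcal/mol. Over 226 counted steps of this class, the shift has its median at -10.5 kcal/mol; -11.2 kcal/mol to -9.6 kcal/mol holds eight of ten; among those counted, this step lies inside that span. For a further step in this class, take 10.5 kcal/mol off its reaction energy at B3LYP-D3(BJ)/def2-SVP to estimate the one at ωB97M-V/def2-TZVP, allowing 0.9 kcal/mol, that span's farthest reach from its median; it is the shift's spread that the margin measures: how near either level comes to the true value is another matter. Worked on this step, 44.3 kcal/mol less 10.5 kcal/mol makes 33.8 kcal/mol; at ωB97M-V/def2-TZVP the calculation gives 33.2 kcal/mol, 0.6 kcal/mol away, inside the margin.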